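`C[C:9](N)=[C:4](C)C.C[C:1](=O)[NH2:6]`

Reading the drawing, starting at the reacting atoms. C9 and C4 are the two ends of the carbon-carbon double bond of an enamine: C9 bears an amino group and a methyl group, C4 bears two methyl groups, and neither end carries a hydrogen. The partner is acetamide, with C1 as its carbonyl carbon, bearing a methyl group and the carbonyl oxygen, and N6 as its amide nitrogen, which has two hydrogens. The reaction as drawn: `C[C:9](N)=[C:4](C)C.C[C:1](=O)[NH2:6]>>C[C:1](=O)[C:4](C)(C)[C:9](C)(N)[NH2:6]`. A carbon-carbon bond forms, a carbon-nitrogen bond forms, a carbon-nitrogen bond breaks and a carbon-carbon double bond becomes a single bond: this pattern the step shares with the other members of its class, steps that start from two molecules, all from a public data set, all recomputed alike. For the class it counts which bonds change and which of them share an atom, nothing else in the molecules; no member has more than 10 non-hydrogen atoms.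

Two molecules enter and one leaves. On the drawing, the two carbons of the double bond end up between C1 and N6. The amide's C1-N6 bond breaks. Two new bonds form in the same step: C1-C4 joins the carbonyl carbon to one end of the double bond, and N6-C9 joins the nitrogen to the other end. C9-C4 drops to a single bond. At the saddle point the reacting atoms C1, C4, C9 and N6 form a ring of four atoms. What is new in the product: C1 is now a ketone carbon, with C4 in the place N6 held, and C4 is a quaternary carbon bearing the acetyl group, two methyl groups and C9. C9 now bears two amino groups on the one carbon, one of them N6, beside its methyl group and C4.

On geometries from B3LYP-D3(BJ)/def2-SVP throughout: electronic energies in the gas phase, with barriers from the separated molecules. Between B3LYP/def2-SVP and B3LYP-D3(BJ)/def2-SVP this step's barrier moves by -9.8 kcal/mol: from 50.8 kcal/mol to 41.0 kcal/mol. In its class, 217 steps computed alike, the same change comes to -7.1 kcal/mol in the median and to between -9.3 kcal/mol and -5.9 kcal/mol in eight of ten: this step lies under the lower end of that span. For a next step of this class computed alike, add the class's median to its barrier at B3LYP/def2-SVP and allow 2.2 kcal/mol either way for the barrier at B3LYP-D3(BJ)/def2-SVP: of the steps counted, eight of ten or more bear that out. Left as it stands, this step's 50.8 kcal/mol at B3LYP/def2-SVP lies 9.8 kcal/mol from its barrier at B3LYP-D3(BJ)/def2-SVP; adding the median gives 43.7 kcal/mol and leaves 2.7 kcal/mol: outside the allowance. This step is one of the 217 steps counted.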